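The reactant `C[C:7]1=[CH:5]N[C:3](=O)[NH:8]C1` is a six-membered ring. In it the carbonyl carbon C3 sits between two nitrogen atoms, each bearing a hydrogen. One of them is N8, which is also bonded to a ring methylene group. The other nitrogen is bonded to C5. C5 carries one hydrogen and is double-bonded to C7, and C7 carries a methyl group and the same methylene group that holds N8.

What has to change to reach the product `C[C@:7]1([C@@H:5]2N[C:3]2=O)C[NH:8]1`? Two bonds are new: C3-C5 forms and N8-C7 forms. One bond of the ring is given up: N8-C3 breaks. The double bond C7-C5 drops to a single bond. The product holds two three-membered rings joined through C7-C5. One ring contains C5, C3 and the untouched nitrogen, with the carbonyl oxygen still on C3. The other contains C7, N8 and the methylene carbon.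

Which atoms take part directly? C3, C5, C7 and N8 form a ring of four atoms at the transition state.

How long are the three forming and breaking bonds at the saddle point? The calculation gives C3-C5 at 1.62 Å and N8-C7 at 1.99 Å and N8-C3 at 2.03 Å at the transition state.

How do the two distances from N8 compare? Here N8-C3 at the transition state, 2.03 Å, is longer than N8-C7, 1.99 Å.

How much bonding stands behind these lengths? In what comes next, by bond order is meant the Wiberg bond order in the IAO basis, by charge the IAO charge, at B3LYP-D3(BJ)/def2-SVP on the data set's geometries. On how far each bond has come: C3-C5 stands at 68% of its change in bond order at the transition state, and N8-C7 stands at 48% of its change in bond order. For the breaking bond, N8-C3 stands at 68% of its change in bond order. What remains of the former double bond? The calculation gives C7-C5 with a bond order of 1.17.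

Where does charge sit in the four-membered ring? The calculation finds a charge of 0.50 e on C3 and a charge of -0.51 e on N8.

Which side does the saddle point look like? On average the three forming and breaking bonds have made 61% of their change in bond order on average, and this is a late transition state.

How high is the barrier? For the energies, the level is B3LYP-D3/TZVP in the gas phase and the energies are given in electronic energy, unless something else is named; a barrier is counted from the reactant as the data set optimised it on its own. The energies are the RGD1 data set's own, at B3LYP-D3/TZVP; the set assigned the saddle point to this reaction with a trained classifier and reports no path followed from it at a DFT level; bond orders and charges are ours, at B3LYP-D3(BJ)/def2-SVP on the data set's geometries. The calculation gives a 114.0 kcal/mol barrier in electronic energy at B3LYP-D3/TZVP in the gas phase (above the reactant as the data set optimised it on its own).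

How do the six-membered ring and the pair of three-membered rings compare in energy? The calculation gives a reaction energy of 70.5 kcal/mol in electronic energy at B3LYP-D3/TZVP in the gas phase (between the molecules of the two sides, each as the data set optimised it on its own).

What does the way back cost? The calculation gives a reverse barrier of 43.6 kcal/mol in electronic energy at B3LYP-D3/TZVP in the gas phase (above the product as the data set optimised it on its own).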